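Notes to self on this one. The forecaster could see the structures, the bond that changes, the level, the medium and what was asked; it could see no number of the calculation.

The step as drawn: `COc1ccc([C:6]2=[CH:2][C:4](=O)[C@@H:3]2OC)cc1>>COc1ccc(/[C:6]([CH:2]=[C:4]=O)=[CH:3]/OC)cc1`. As drawn, from left to right, this step is an electrocyclic ring opening of a cyclobutenone to a vinylketene.

Reading the drawing, the reactant has a four-membered ring. C3 carries the methoxy group, C4 carries the carbonyl oxygen, and C6 carries the para-methoxyphenyl group. C4-C3 breaks, C2-C6 drops to a single bond, C4-C2 rises to a double bond, and C6-C3 rises to a double bond.

The forecaster reasoned that the oxygen lone pair on C3 could mix into the developing pi system and ease the breaking bond. That should bring the barrier below that of a bare cyclobutenone. The forecaster judged the para-methoxyphenyl group a weaker help, since that group would stand on no atom of the breaking bond. The cost of forming a ketene would work against the opening. The forecaster inferred a figure for the barrier in free energy from these points.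

The forecaster expected C4-C3 to be stretched at the transition state but still interacting, and it reasoned that the donor would loosen that bond early. It pictured the saddle geometry partway between the closed ring and the open ketene, so it expected the transition state to be central.

Now the energies. Barriers are counted from the minimum at the reactant end of the path; unless something else is named they are given in free energy (harmonic, 1 M), in the gas phase, at ωB97M-V/def2-TZVP//B3LYP-D3(BJ)/def2-SVP. For this step the calculation gives a barrier in free energy (harmonic, 1 M) above the minimum at the reactant end of the path at ωB97M-V/def2-TZVP//B3LYP-D3(BJ)/def2-SVP in the gas phase that comes to 35.7 kcal/mol. The blind forecast of 26.0 kcal/mol for the barrier in free energy (harmonic, 1 M) above the minimum at the reactant end of the path at ωB97M-V/def2-TZVP//B3LYP-D3(BJ)/def2-SVP in the gas phase came out 9.7 kcal/mol too low. Next comes a 3.5 kcal/mol reaction energy in free energy (harmonic, 1 M) between the minima at the two ends of the path at ωB97M-V/def2-TZVP//B3LYP-D3(BJ)/def2-SVP in the gas phase.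

On to the path itself. The path has a single stage, and the saddle point has a single imaginary frequency of 602i cm-1.

Next, the bond that breaks. The optimised reactant has C4-C3 at 1.58 Å at the reactant end of the path, and the saddle point has C4-C3 at 2.13 Å at the transition state. The forecast of 2.15 Å for C4-C3 came out 0.02 Å too long, which counts as a hit.

Then the electronic side of the same path. The bond orders are of Wiberg's kind, in the IAO basis and the charges are IAO charges, at B3LYP-D3(BJ)/def2-SVP. Charges first, on the two atoms of the breaking bond. The carbonyl carbon has a charge of 0.34 e on C4 at the reactant end of the path, next to a charge of 0.36 e on C4 at the transition state. The carbon bearing the methoxy group has a charge of 0.03 e on C3 at the reactant end of the path, next to a charge of -0.02 e on C3 at the transition state.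

How far have the bonds come? The breaking bond shows a bond order of 0.40 for C4-C3, and C4-C3 has made 58% of its change in bond order. For the other bonds of the ring the calculation has a bond order of 1.37 for C4-C2, a bond order of 1.23 for C6-C3 and a bond order of 1.31 for C2-C6. The blind forecast that the transition state would be central holds: the transition state is central.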